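The ring of atoms in which the bonds change can be read from the reaction as drawn: `CC(=O)[N-:6]/[N+:5](C)=[N:2]/C.CS[C:8]#[C:9]C>>CS[C:8]1=[C:9](C)[N:6](C(C)=O)[N:5](C)[N:2]1C`. At the saddle point the reacting atoms form a ring of five atoms, running N2, N5, N6, C9, C8 and back to N2. Three of these atoms come from `C/[N:2]=[N+:5](\C)[N-:6]C(C)=O`, a chain of nitrogens. N6 carries the acetyl group and a formal negative charge; N5, in the middle of the chain, carries a methyl group and a formal positive charge; N2, at the other end, carries a methyl group and is double-bonded to N5. The remaining atoms of the ring come from `C[C:9]#[C:8]SC`, an alkyne whose C8 bears the methylthio group and whose C9 bears a methyl group.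

The labels pair the ends of the chain with the ends of the triple bond: N2 meets C8, the sulfur-bearing carbon, and N6 meets C9, the methyl-bearing carbon. Two bonds form in this step, N2-C8 and N6-C9, and every substituent stays on its atom. N2-N5 drops to a single bond. C8-C9, a triple bond in the alkyne, is a double bond in the product. N5-N6 is drawn as a single bond on both sides.

The product, `CS[C:8]1=[C:9](C)[N:6](C(C)=O)[N:5](C)[N:2]1C`, holds a five-membered ring of three nitrogens and two carbons, and it is drawn with no formal charges. N2 is bonded to its methyl group, N5 and C8; N5 to its methyl group, N2 and N6; N6 to the acetyl group, N5 and C9. The double bond of the ring lies between C8 and C9, so the methylthio group and the methyl group stand on neighbouring ring carbons.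

No structure was relaxed in a solvent: each number there rests on single points at the gas-phase geometries and is set against the gas phase; energies are electronic, at B3LYP-D3(BJ)/def2-SVP, the barrier counted from the complex of the two partners; 0.5 kcal/mol or less counts as about the same. The calculation gives this ring closure a barrier of 15.5 kcal/mol in the gas phase. In the conductor-like model acetonitrile raises the barrier by 0.8 kcal/mol and toluene raises it by 0.4 kcal/mol: the second counts as about the same as in the gas phase. In SMD acetonitrile raises the barrier by 0.3 kcal/mol and toluene lowers it by 0.3 kcal/mol: both count as about the same as in the gas phase. The acetyl group on N6 and the methyl groups on N2 and N5 stand outside the ring. For toluene SMD leaves the barrier 0.7 kcal/mol below the conductor-like model's, the larger of the two gaps between the models. The charges are IAO charges. The labelled atoms are N2, N5 and N6 of the nitrogen chain and C8 and C9 of the alkyne: N2-C8 and N6-C9 form, N2-N5 drops to a single bond, and C8-C9 goes from a triple to a double bond. At the transition state the labelled atoms bear 0.26 e less charge, signs aside, than at the reactant end of the path. In every 100 steps computed alike whose labelled atoms bear over 0.10 e less charge, signs aside, at the transition state, acetonitrile in the conductor-like model lowers the barrier in 31, raises it in 34 and leaves it about the same in 35: this step belongs to the 34 with the higher barrier; in SMD acetonitrile leaves this step's barrier about the same.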